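Let us put the step on the board: `N#Cc1cccc([C:8]2=[C:9](C(F)(F)F)[CH2:7][N:4]=[N:5][CH2:1]2)c1>>N#Cc1cccc([C:8]([C:9](C(F)(F)F)=[CH2:7])=[CH2:1])c1.[N:4]#[N:5]`.

The forecaster thought first of the dinitrogen that this ring should shed, with its extraordinarily strong triple bond.

The step drawn here, read from left to right, is a retro-Diels-Alder loss of dinitrogen from a 3,6-dihydropyridazine to a diene.

Before we follow that thought, let us read what is drawn. The ring of the reactant has six members. C8 and C9 share a carbon-carbon double bond, N4 and N5 share a nitrogen-nitrogen double bond, and the methylene carbons C7 and C1 link those two units. C7 is bonded to C9 and to N4, and C1 is bonded to C8 and to N5. C8 carries the cyanophenyl ring, and C9 carries the trifluoromethyl group. Across the arrow, C7-N4 and C1-N5 break. C7-C9 and C8-C1 rise to double bonds, C9-C8 drops to a single bond, and N5-N4 ends as the triple bond of dinitrogen.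

The forecaster argued that the step should run strongly downhill on the strength of that triple bond, and that the transition state should come early. At such a point the two carbon-nitrogen bonds would be stretched only in part, and the new carbon-carbon double bonds would be only beginning to form.

Then come the two substituents. The forecaster thought that the aryl ring could conjugate with the developing C8-C1 double bond and could support C8 while C1-N5 loosened. The trifluoromethyl group was thought to give little conjugative help to the developing C7-C9 bond. So the forecaster concluded that C1-N5 should be stretched a bit further than C7-N4. The difference should be small because the cyclic orbital array should keep both bonds moving as one.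

And the height of the climb? The forecaster assumed that the pericyclic path should be symmetry-allowed. The forecaster reasoned that the barrier should be set mainly by the cost of partly breaking two carbon-nitrogen bonds before the diene conjugation and the nitrogen triple bond pay back. In the forecaster's view the aryl group should lower it slightly.

Now we turn to the calculation, and we take the geometry of the saddle point before anything else. The optimised structure has a single imaginary frequency of 534i cm-1. What does that mode do to the two bonds we care about? Of the stretching of the two breaking bonds in the imaginary mode, C7-N4 makes up 49%, and of the stretching of the two breaking bonds in the imaginary mode, C1-N5 makes up 51%. The path runs in one stage.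

Let us start from the ring at rest, where the calculation has C7-N4 at 1.51 Å at the reactant end of the path and C1-N5 at 1.50 Å. Now we move along the path to the saddle point, one bond at a time. Here the structure shows C7-N4 at 1.83 Å at the transition state. The forecast of 2.12 Å for C7-N4 was 0.29 Å too long. At the other end of the ring we find C1-N5 at 1.84 Å. The forecast of 2.25 Å for C1-N5 was 0.41 Å too long.

Length is one measure of these bonds, and we want a second one. The bond orders are of Wiberg's kind, in the IAO basis and the charges are IAO charges, at B3LYP-D3(BJ)/def2-SVP. Take the atoms of one breaking bond. The reactant end of the path has a charge of -0.19 e on C1 at the reactant end of the path and a charge of -0.08 e on N5. The transition state has a charge of -0.21 e on C1 at the transition state and a charge of -0.05 e on N5.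

Then the bonds themselves. The two that break stand at C7-N4 with a bond order of 0.57 and C1-N5 with a bond order of 0.58. Around the ring the saddle point has C7-C9 with a bond order of 1.29, C8-C1 with a bond order of 1.28 and N5-N4 with a bond order of 2.38. The bond between the two substituted ring carbons comes in with C9-C8 with a bond order of 1.46. C7-N4 has covered 40% of the way to its product bond order, and C1-N5 has covered 40% of the way to its product bond order. C1-N5 and C7-N4 are about equally far along at the transition state. Along the path C1-N5 and C7-N4 change together.

How far along the path does that put the saddle point? The blind forecast that the transition state would be early holds: this is an early transition state.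

The energy is the question we have left for the end. What follows is electronic energy at ωB97M-V/def2-TZVP on geometries from B3LYP-D3(BJ)/def2-SVP in the gas phase wherever nothing else is named, with each barrier counted from the reactant at its lowest located minimum. Between the two sides of the equation stands a reaction energy of -36.5 kcal/mol in electronic energy between the separate, relaxed molecules of the two sides at ωB97M-V/def2-TZVP//B3LYP-D3(BJ)/def2-SVP in the gas phase. For the climb to the saddle point the calculation gives a 12.5 kcal/mol barrier in electronic energy above the reactant at its lowest located minimum at ωB97M-V/def2-TZVP//B3LYP-D3(BJ)/def2-SVP in the gas phase. The blind forecast of 29.0 kcal/mol for the barrier in electronic energy above the reactant at its lowest located minimum at ωB97M-V/def2-TZVP//B3LYP-D3(BJ)/def2-SVP in the gas phase was 16.5 kcal/mol too high.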